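The propyl member is drawn as `CCC/[N:7]=[C:8](\C)[CH:6]=[C:1](C)[CH3:4]>>CCC[NH:7]/[C:8](C)=[CH:6]\[C:1](C)=[CH2:4]`, and the 2-chlorophenyl member as `C[C:1]([CH3:4])=[CH:6]/[C:8](C)=[N:7]/c1ccccc1Cl>>C[C:1](=[CH2:4])/[CH:6]=[C:8](/C)[NH:7]c1ccccc1Cl`. Read from left to right, both reactions drawn here are of one class: each is a [1,5] sigmatropic shift of hydrogen from a methyl group, cis to the imine carbon and facing the lone pair of nitrogen, to the nitrogen of a 1-azadiene, giving a dienamine.

The five-atom chain that reacts stays the same in the propyl member and the 2-chlorophenyl member. N7 is double-bonded to C8, C8 carries a methyl group and is joined to C6, C6 bears one hydrogen and is double-bonded to C1. C1 carries two methyl groups, and C4 is the carbon of one of them, with H4 on it. In both reactions the H4-N7 bond forms and the H4-C4 bond breaks. C8-N7 drops to a single bond, C6-C8 rises to a double bond, C1-C6 drops to a single bond and C4-C1 rises to a double bond. The group that is changed stands directly on N7, an atom that gains a bond in this step: a propyl chain in one member, a 2-chlorophenyl ring in the other. In that ring the chlorine stands on the carbon next to the one bonded to N7. Each product has N7 as an amine nitrogen carrying the former H4, C8 and its propyl or 2-chlorophenyl group, and C4 has become a terminal methylene carbon.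

No structure is optimised anew in the solvent model: the geometries are the gas-phase ones; a gap is called only where it is larger than 1.0 kcal/mol; the barriers are given in electronic energy, all of them at B3LYP-D3(BJ)/def2-SVP; a barrier means, for both members, the height above the reactant at its lowest located minimum. In the gas phase the calculation gives 23.6 kcal/mol for the propyl member and 25.7 kcal/mol for the 2-chlorophenyl member; the gap is 2.1 kcal/mol, and the lower barrier is the propyl member's. In a conductor-like polarizable continuum model of toluene, the propyl member has a barrier of 23.7 kcal/mol and the 2-chlorophenyl member one of 25.9 kcal/mol: the propyl member has the lower barrier, by 2.2 kcal/mol. The barriers move by +0.1 kcal/mol for the propyl member and by +0.2 kcal/mol for the 2-chlorophenyl member between the gas phase and the conductor-like model of toluene; the 2-chlorophenyl member's barrier less the propyl member's makes a gap of +2.1 kcal/mol before the change and of +2.2 kcal/mol after, a move of 0.1 kcal/mol. Over 188 counted pairs, made of 146 reactions of this class, by size, the median move is 0.2 kcal/mol for a barrier and 0.2 kcal/mol for a gap, and eight gaps of ten move by 0.5 kcal/mol or less; of the 106 pairs whose gap is called in the gas phase, the order in the conductor-like model of toluene is the same in 100, the reverse in none and too close to call in 6; this pair is one of those counted. When a further pair of the class is taken up, the estimate of the gap in the conductor-like model of toluene is the gap in the gas phase, to within 0.5 kcal/mol in eight cases of ten; a single barrier moves no further here than a gap: 0.2 kcal/mol in the median against 0.2 kcal/mol; what is counted is what the change of medium does to a pair's gap, not the error of the continuum model. Worked on this pair: a move of 0.1 kcal/mol, within the allowance of 0.5 kcal/mol; the pair's order holds: the propyl member has the lower barrier in the gas phase and in the conductor-like model of toluene.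

How often such an estimate holds was counted on some computed cases of the class; for further cases it may hold less often.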